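`COC(=O)C[N+:7](=[CH2:4])[O-:5].c1coc([C:1]#[N:8])n1`

How far along its path does the saddle point of this step lie, and does the step go with its class?

Let us start with the ring of reacting atoms at the saddle point, the five atoms C4, N7, O5, C1 and N8 in which the bonds change, and read them off the reaction as drawn: `COC(=O)C[N+:7](=[CH2:4])[O-:5].c1coc([C:1]#[N:8])n1>>COC(=O)C[N:7]1[CH2:4][N:8]=[C:1](c2ncco2)[O:5]1`. The step drawn here, read from left to right, is a 1,3-dipolar cycloaddition of a nitrone to a nitrile.

Take the left-hand molecule on its own. It is the nitrone, `[CH2:4]=[N+:7]([O-:5])CC(=O)OC`. Its methylene end, C4, holds two hydrogens and is doubly bonded to N7. N7 carries the formal positive charge. O5 is singly bonded to N7 and carries the formal negative charge. The reacting part of this molecule is the chain of three atoms C4, N7 and O5, with N7 in the middle and C4 and O5 at its two ends. The third substituent on N7 is a second methylene group, and that group is attached to a methyl ester, whose carbonyl carbon stands two bonds away from N7.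

Now the right-hand molecule, the nitrile `[N:8]#[C:1]c1ncco1`. Its cyano group is the triple bond between C1 and N8. N8 is the terminal atom and carries nothing else. C1 is attached to an oxazole ring, at the ring carbon that stands between the ring oxygen and the ring nitrogen.

Next, pair up the atoms across the arrow. Two bonds form. C4-N8 is a new bond, and it joins the methylene end of the nitrone to the terminal nitrogen of the cyano group. O5-C1 is a new bond, and it joins the oxygen of the nitrone to the cyano carbon. C4-N7 drops to a single bond. N8-C1 drops to a double bond. The ester and the oxazole ring are drawn alike on both sides of the arrow.

Finally, trace the product, `COC(=O)C[N:7]1[CH2:4][N:8]=[C:1](c2ncco2)[O:5]1`. Its new ring runs from N7 to C4, on to N8, on to C1, on to O5 and back to N7. C4 keeps its two hydrogens and stands between the two nitrogens N7 and N8. C1 keeps the oxazole ring, with a double bond to N8 and a single bond to O5. N7 keeps the methylene group that carries the ester, and the formal charges on N7 and O5 are gone.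

How far a bond has come means the share that it has made of its change in Wiberg bond order between the path's two ends; energies are electronic, at B3LYP-D3(BJ)/def2-SVP, in the gas phase, counted from the complex of the two partners. 14.8 kcal/mol is the barrier, -21.5 kcal/mol the reaction energy. At the saddle point C4-N8 measures 2.07 Å (bond order 0.38) and O5-C1 measures 1.89 Å (bond order 0.42). At the saddle point the two forming bonds have come 38% of their way on the mean; its class, 57 steps computed alike, has a median of 40%, with eight of ten from 36% to 42%: this step lies inside that span. These steps split at their median reaction energy, -16.6 kcal/mol: the more downhill half has its saddle points at a median of 39%, the other half at 41%: in this class the bonds have come less far at the saddle points of the more downhill steps; this step is of the more downhill half. Three classes, computed alike and ordered by their median reaction energies, each with that median and, behind it, the median of how far the bonds have come at its saddle points: a diimide reduction of an alkene, 231 steps: -71.4 kcal/mol, 21%; this step's class, 57 steps: -16.6 kcal/mol, 40%; a four-electron ring opening of a 1-azetine, 330 steps: -6.0 kcal/mol, 47%. Within 4 points of the median of this step's class: there lie eight of ten or more of its steps, and so much a next step of the class has to allow for; less far the more downhill that next step is.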